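I start with the bonds in `C[C:5](=[CH2:3])[CH-:4][N+:1](C)=[CH2:2]>>C[C:5]1=[CH:4][N:1](C)[CH2:2][CH2:3]1`. C2-C3 forms, and it is the one new bond. C4-C5 rises to a double bond. N1-C2 drops to a single bond. C5-C3 drops to a single bond. Nothing in the drawing breaks outright. The formal charges on N1 and C4 are gone in the product. That product, `C[C:5]1=[CH:4][N:1](C)[CH2:2][CH2:3]1`, holds a ring of five atoms. The methyl groups stay where they are, one on N1 and one on C5. The step drawn here, read from left to right, is a 1,5-electrocyclisation of a C-vinyl azomethine ylide.

Three things are open now. How high is the barrier? What becomes of that number when I change the kind of energy? From where do I count it?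

I need a convention before any energy. Unless something else is named, an energy here is an electronic energy at ωB97M-V/def2-TZVP on geometries from B3LYP-D3(BJ)/def2-SVP in the gas phase, and a barrier is counted from the reactant at its lowest located minimum. The calculation gives a 10.4 kcal/mol barrier in electronic energy above the reactant at its lowest located minimum at ωB97M-V/def2-TZVP//B3LYP-D3(BJ)/def2-SVP in the gas phase. That is my anchor, the bare electronic number, and I walk on from it one kind at a time. I go one kind along and write down a 10.1 kcal/mol barrier in electronic energy with zero-point energy above the reactant at its lowest located minimum at ωB97M-V/def2-TZVP//B3LYP-D3(BJ)/def2-SVP in the gas phase. Then comes a 9.6 kcal/mol barrier in enthalpy above the reactant at its lowest located minimum at ωB97M-V/def2-TZVP//B3LYP-D3(BJ)/def2-SVP in the gas phase.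

The activation quantity that enters a rate constant is the gap between the transition state and the reactant at a set temperature and pressure, with thermal motion included. Computed with harmonic modes, the step has a 10.7 kcal/mol barrier in free energy (harmonic, 1 atm) above the reactant at its lowest located minimum at ωB97M-V/def2-TZVP//B3LYP-D3(BJ)/def2-SVP in the gas phase. I change the treatment of the low modes and arrive at a 10.6 kcal/mol barrier in free energy (low modes after Grimme, 1 atm) above the reactant at its lowest located minimum at ωB97M-V/def2-TZVP//B3LYP-D3(BJ)/def2-SVP in the gas phase. With the standard state switched, the harmonic treatment has a 10.7 kcal/mol barrier in free energy (harmonic, 1 M) above the reactant at its lowest located minimum at ωB97M-V/def2-TZVP//B3LYP-D3(BJ)/def2-SVP in the gas phase. Switching the low-mode treatment as well, I reach a 10.6 kcal/mol barrier in free energy (low modes after Grimme, 1 M) above the reactant at its lowest located minimum at ωB97M-V/def2-TZVP//B3LYP-D3(BJ)/def2-SVP in the gas phase.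

Now the starting point. This step starts from one molecule. The minimum at the reactant end of the path is a starting point of its own. Starting there, I write down a 10.4 kcal/mol barrier in electronic energy above the minimum at the reactant end of the path at ωB97M-V/def2-TZVP//B3LYP-D3(BJ)/def2-SVP in the gas phase.

Now I ask where the step leads. The step has a -39.1 kcal/mol reaction energy in electronic energy between the minima at the two ends of the path at B3LYP-D3(BJ)/def2-SVP in the gas phase. The step shows a -44.8 kcal/mol reaction energy in electronic energy between the minima at the two ends of the path at ωB97M-V/def2-TZVP//B3LYP-D3(BJ)/def2-SVP in the gas phase.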